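Which bonds have to be made and broken in `C[N+:1](C)([CH2:5][CH3:7])[CH-:9]c1ccco1>>[CH2:7]=[CH2:5].C[N:1](C)[CH2:9]c1ccco1`?

As drawn, from left to right, this step is an alpha',beta elimination of a free ammonium ylide over five centres, the ylide carbon taking the beta hydrogen, giving an alkene and a tertiary amine.

H7-C9 forms, H7-C7 breaks and C5-N1 breaks. Hydrogen H7 passes from C7 to C9, and C7-C5 rises to a double bond.

What is the molecule on the left? It carries formal charges on two neighbouring atoms, plus on N1 and minus on C9, and its net charge is zero. N1 has four carbon neighbours: two methyl groups, C9 and the methylene carbon C5 of an ethyl group. The methyl carbon C7 of that ethyl group bears H7 and two further hydrogens. C9 bears one hydrogen and a furan ring.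

What is that ring? It is five-membered, with one oxygen atom, and its point of attachment is the ring carbon next to the oxygen.

What stands on the right? There are two separate molecules. One is ethene, with C5 and C7 joined by a double bond and two hydrogens on each carbon. The other is a neutral tertiary amine, in which N1 has three carbon neighbours: two methyl groups and C9. C9 is now a methylene group bearing the former H7, its original hydrogen and the furan ring.

A reaction energy is the difference between the separate, relaxed molecules of the two sides; only the level of the energy changes: the geometries are those of B3LYP-D3(BJ)/def2-SVP; electronic energies in the gas phase are used throughout.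

For this step the calculation gives a reaction energy of -30.9 kcal/mol at B3LYP/def2-SVP and of -23.5 kcal/mol at B3LYP-D3(BJ)/def2-SVP; that is a shift of +7.4 kcal/mol.

Over 34 counted steps of this class, the same change of level shifts the reaction energy by +7.7 kcal/mol in the median, by +6.8 kcal/mol to +7.9 kcal/mol in eight of ten; among those counted, this step lies inside that span.

Given a further step of the class, the estimate of the reaction energy at B3LYP-D3(BJ)/def2-SVP is the value at B3LYP/def2-SVP plus 7.7 kcal/mol, allowing 0.9 kcal/mol (how far the span above reaches from its median); the margin tells how well the one level can stand in for the other in this class, not how accurate either is.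

This step by the rule: -30.9 kcal/mol plus 7.7 kcal/mol comes to -23.2 kcal/mol, against -23.5 kcal/mol at B3LYP-D3(BJ)/def2-SVP, a gap of 0.3 kcal/mol, inside the margin.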